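`O=[c:8]1[o:7][n:5][c:6](-[c:3]2cccc(-c3cccc(F)c3)c2)[o:1]1`

C3-N5 has to form, C3-C6 has to break, N5-O7 has to break and C8-O1 has to break in this reaction: `O=[c:8]1[o:7][n:5][c:6](-[c:3]2cccc(-c3cccc(F)c3)c2)[o:1]1>>O=[C:8]=[O:7].Fc1cccc(-c2ccc[c:3]([N:5]=[C:6]=[O:1])c2)c1`. As drawn, from left to right, this step is a loss of carbon dioxide from a dioxazolone to an isocyanate (the Lossen type). On the left stands one molecule, built around a five-membered ring of two carbons, two oxygens and one nitrogen. Starting from the carbonyl end, C8 carries a carbonyl oxygen outside the ring and is bonded to both ring oxygens, O7 and O1. O7 is bonded to N5, N5 is joined by a double bond to C6, and C6 is bonded to O1, which closes the ring. C6 also carries the aryl group through C3, a carbon of a benzene ring. Meta to C3 on that ring sits a second benzene ring, and this second ring has a fluorine meta to the link between the two. On the right stand two molecules. One is carbon dioxide, made of C8, O7 and the carbonyl oxygen. The other is the isocyanate, in which C3 is bonded to N5, N5 to C6 and C6 to O1. C3-N5 forms as the one new bond. C3-C6 breaks, and C3 passes from C6 to N5. N5-O7 breaks and C8-O1 breaks, and these two cuts open the ring. C6-O1 rises to a double bond, and O7-C8 rises to a double bond. One set of geometries, optimised at B3LYP-D3(BJ)/def2-SVP, serves both levels; each reaction energy is taken between the separate, relaxed molecules of the two sides; the energies are electronic, in the gas phase. This step's reaction energy reads -39.7 kcal/mol at M06-2X/def2-TZVP and -38.0 kcal/mol at ωB97M-V/def2-TZVP; the shift is +1.7 kcal/mol. For this class (256 counted steps), the shift has its median at +1.6 kcal/mol; +1.4 kcal/mol to +1.9 kcal/mol holds eight of ten; among those counted, this step lies inside that span. Given a further step of the class, the estimate of the reaction energy at ωB97M-V/def2-TZVP is the value at M06-2X/def2-TZVP plus 1.6 kcal/mol, with a margin of 0.3 kcal/mol, as far as that span reaches from the median; such a margin covers the move from one level to the other and says nothing of the error left at the second. Applied to this step, the rule turns -39.7 kcal/mol into -38.1 kcal/mol (plus 1.6 kcal/mol), against -38.0 kcal/mol at ωB97M-V/def2-TZVP; the difference, 0.1 kcal/mol, is inside the margin.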